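`Br[c:8]1o[cH:9][cH:2][cH:4]1.Clc1ccccc1[CH:7]=[O:5]`

What happens to this reaction when the group on C7 of the aldehyde is changed from 2-chlorophenyl to difluoromethyl?

Let us begin with what stays the same. Both reactions start from the same furan, `Br[c:8]1o[cH:9][cH:2][cH:4]1`, with bromine on C8, and both bring an aldehyde's carbonyl group, C7 and O5, onto that ring. For the 2-chlorophenyl member the reaction as drawn is `Br[c:8]1o[cH:9][cH:2][cH:4]1.Clc1ccccc1[CH:7]=[O:5]>>Clc1ccccc1[C@@H:7]1[C@H:9]2O[C@:8](Br)([CH:4]=[CH:2]2)[O:5]1`, and for the difluoromethyl member it is `Br[c:8]1o[cH:9][cH:2][cH:4]1.FC(F)[CH:7]=[O:5]>>FC(F)[C@@H:7]1[C@H:9]2O[C@:8](Br)([CH:4]=[CH:2]2)[O:5]1`. In each, two bonds form, C9-C7 and C8-O5, and these tie the two ring carbons beside the furan oxygen to the aldehyde. In the drawn product, C7-O5 drops to a single bond, and C2-C4 rises to a double bond.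

Only one group differs: 2-chlorophenyl in `[O:5]=[CH:7]c1ccccc1Cl`, difluoromethyl in `[O:5]=[CH:7]C(F)F`. It stands directly on C7, an atom that gains a new bond, and O5 is the neighbour of that atom. This leaves two questions open. How high is the barrier in each member? And what happens at each end of the carbonyl group at the transition state?

Let us fix the terms for the energies: unless something else is named, barriers are counted from the separated molecules and given in electronic energy, in the gas phase, at ωB97M-V/def2-TZVP//B3LYP-D3(BJ)/def2-SVP. On that footing the calculation answers the question of height: from the 2-chlorophenyl member to the difluoromethyl member the barrier in electronic energy above the separated molecules at ωB97M-V/def2-TZVP//B3LYP-D3(BJ)/def2-SVP in the gas phase goes down by 4.6 kcal/mol, from 22.0 kcal/mol to 17.4 kcal/mol. Read beside it, the barrier in electronic energy above the separated molecules at B3LYP-D3(BJ)/def2-SVP in the gas phase for the 2-chlorophenyl member, 21.6 kcal/mol, is higher than that for the difluoromethyl member, 15.4 kcal/mol.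

Now to the transition states. The varied group stands on C7. The bond to ask about next is therefore C9-C7. How long is it in each member? C9-C7 at the transition state of the difluoromethyl member, 1.82 Å, is shorter than that bond at the transition state of the 2-chlorophenyl member, 1.86 Å. To follow how far a bond has come, we need a measure, and here bond orders are Wiberg bond orders in the IAO basis, at B3LYP-D3(BJ)/def2-SVP. On that measure, the share of its change in bond order that C9-C7 has made at the transition state of the 2-chlorophenyl member, 64%, and that at the transition state of the difluoromethyl member, 65%, are about the same.

Then we go to the other end of the carbonyl group, where O5 meets the bromine-bearing C8. Here the optimised structures have this: C8-O5 at the transition state of the difluoromethyl member, 2.06 Å, is longer than that bond at the transition state of the 2-chlorophenyl member, 1.98 Å. As for progress, the share of its change in bond order that C8-O5 has made at the transition state of the 2-chlorophenyl member, 41%, is larger than that at the transition state of the difluoromethyl member, 35%.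

Which of the two new bonds has come further within each member? In the calculation, at the transition state of the 2-chlorophenyl member, C8-O5 is less advanced than C9-C7. Likewise, at the transition state of the difluoromethyl member, C8-O5 is less advanced than C9-C7. And where on the path do these saddle points stand? Computed from the bond changes, the transition state is central in both members.

Where does the step end? For the two products, the reaction energy in electronic energy between the separate, relaxed molecules of the two sides at ωB97M-V/def2-TZVP//B3LYP-D3(BJ)/def2-SVP in the gas phase for the 2-chlorophenyl member, -0.4 kcal/mol, is higher than that for the difluoromethyl member, -5.4 kcal/mol.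

And the distances at the transition state: which of them goes with the barrier in this pair?

In this pair the lower barrier in electronic energy above the separated molecules at ωB97M-V/def2-TZVP//B3LYP-D3(BJ)/def2-SVP in the gas phase goes with the longer C8-O5 distance at the transition state.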